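Working from `CC(C)C(=O)[C@@H]1C[C@H:1]2[CH:5]=[CH:4][C@@H:2]1[N:7]=[N:6]2>>CC(C)C(=O)[C@@H]1C[CH:1]=[CH:5][CH:4]=[CH:2]1.[N:6]#[N:7]`, the bonds to lose are C1-N6 and N7-C2, and no pair of atoms that starts apart ends up bonded. The reactant is a single molecule, an isopropyl ketone. Its carbonyl carbon sits on a ring methine that is bonded to C2, and a methylene carbon joins that methine to C1. Two more links run from C1 to C2: N6 and N7 with a double bond between them, N6 on C1 and N7 on C2, and C5 and C4 with a double bond between them, C5 on C1 and C4 on C2. C1 and C2 each bear one hydrogen. Any two of the three links make a six-membered ring. N6 and N7 leave as dinitrogen, and N6-N7 ends as its triple bond. On the carbon side, C1-C5 rises to a double bond, C2-C4 rises to a double bond and C4-C5 drops to a single bond. The carbon product is new in having two adjacent double bonds in its six-membered ring, with no nitrogen left on C1 or C2.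

30 reactions that we have computed ourselves make up a card (the numbers of one class's reactions, counted together) of this reaction's class: each is, as drawn, a retro-Diels-Alder loss of dinitrogen from the bridged adduct of an azine and an alkene or allene; without exception they start from the adduct of 3-methyl-1,2,4,5-tetrazine, pyridazine or a 1,2,4-triazine, and a monosubstituted alkene, an (E)-1,2-disubstituted alkene, a 1,1-disubstituted alkene or a cyclopropene; their size: 13 to 15 non-hydrogen atoms in all. Electronic energies throughout, at ωB97M-V/def2-TZVP//B3LYP-D3(BJ)/def2-SVP in the gas phase; barriers are measured from the minimum at the reactant end of the path. With 10.2 kcal/mol as their median, eight of ten of the card's barriers fall between 9.3 kcal/mol and 12.6 kcal/mol. As an estimate for a member left out, the median of the others has a mean absolute error of 1.1 kcal/mol; for 83% of the members it lies within two kcal/mol. The other members' median gives this reaction 10.2 kcal/mol. For this reaction the calculation gives a barrier of 10.2 kcal/mol. Of the card's barriers eight in ten fill a range, and this one lies inside it. The estimate came out exactly right, to the tenth; the card's mean error is 1.1 kcal/mol. For the two breaking bonds the card keeps two counts: one of the shorter and one of the longer in each reaction; at the saddle point, for the shorter breaking bond (C1-N6 here) eight of ten of the card's reactions have 1.77 Å to 1.81 Å, the card estimates 1.80 Å, and the calculation gives 1.81 Å; for the longer breaking bond (N7-C2 here) eight of ten of the card's reactions have 1.83 Å to 1.88 Å, the card estimates 1.84 Å, and the calculation gives 1.83 Å.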